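Which bonds change in the step `Fc1c(F)c(F)c(-[c:1]2[cH:3][cH:4][c:2]([O:9][CH2:12][CH:7]=[CH2:13])[cH:8][cH:11]2)c(F)c1F>>Fc1c(F)c(F)c([C:1]2=[CH:3][C@@H:4]([CH2:13][CH:7]=[CH2:12])[C:2](=[O:9])[CH:8]=[CH:11]2)c(F)c1F`, and how high is its barrier?

C4-C13 has to form and O9-C12 has to break: one new carbon-carbon bond, one carbon-oxygen bond lost. This is the Claisen rearrangement of an allyl aryl ether. In the reactant, O9 links C2 of a six-membered carbon ring to the allyl chain C12, C7, C13, with C12 the oxygen-bound methylene and C13 the terminal alkene carbon. C1, across the ring from C2, carries the pentafluorophenyl group, and C4 and C8 are the two ring carbons next to C2, each bearing a hydrogen. The reaction as drawn takes C4.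

Walk round the atoms O9, C12, C7, C13, C4, C2 and back to O9, and the changes alternate. O9-C12 breaks, C12-C7 rises to a double bond, C7-C13 drops to a single bond, C4-C13 forms, C4-C2 drops to a single bond and C2-O9 rises to a double bond. The allyl chain thus ends up attached through C13, the carbon that was its free end, and C12 becomes the terminal alkene carbon.

The rest of the ring changes in the same step. C4 takes on four single bonds, to its hydrogen, C13, C2 and C3. C4-C3 drops to a single bond, C3-C1 rises to a double bond and C11-C8 rises to a double bond. The product is a cyclohexadienone with its carbonyl at C2 and the pentafluorophenyl group still on C1. No hydrogen moves, so C4 keeps its hydrogen and becomes a stereocentre.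

In the calculation, C4, C2, O9, C12, C7 and C13 form a six-membered ring at the saddle point, with a chair shape; C4-C3, C3-C1 and C11-C8 lie outside that ring.

Each number in a solvent rests on single points at the gas-phase geometries, in electronic energy at B3LYP-D3(BJ)/def2-SVP, and is set against the gas phase; the barrier is counted from the minimum at the reactant end of the path; up to 0.5 kcal/mol counts as about the same. The calculation gives the step a barrier of 34.5 kcal/mol in the gas phase. With the conductor-like model, acetonitrile lowers the barrier by 1.9 kcal/mol; toluene lowers it by 1.0 kcal/mol. With SMD, acetonitrile lowers the barrier by 1.4 kcal/mol; toluene lowers it by 0.7 kcal/mol. The conductor-like model and SMD lie within 0.5 kcal/mol of each other in the barrier, for each solvent. The charges are IAO charges. The labelled atoms are the six ring carbons C1, C2, C3, C4, C8 and C11, with O9 and the allyl carbons C12, C7 and C13, and at them C4-C13 forms, O9-C12 breaks, C2-O9, C12-C7, C3-C1 and C11-C8 each rise to a double bond, and C4-C2, C7-C13 and C4-C3 each drop to a single bond. At the transition state the labelled atoms bear 0.20 e more charge, signs aside, than at the reactant end of the path. In every 100 steps computed alike whose labelled atoms bear over 0.10 e more charge, signs aside, at the transition state, acetonitrile in the conductor-like model lowers the barrier in 64, raises it in 16 and leaves it about the same in 20: this step belongs to the 64 with the lower barrier; in SMD acetonitrile lowers this step's barrier.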